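`Fc1ccccc1[C:9]#[N+:7][O-:2].FC(F)(F)[C:8]#[CH:6]>>Fc1ccccc1-[c:9]1[n:7][o:2][c:8](C(F)(F)F)[cH:6]1`

`Fc1ccccc1[C:9]#[N+:7][O-:2].C1CC1[C:8]#[CH:6]>>Fc1ccccc1-[c:9]1[n:7][o:2][c:8](C2CC2)[cH:6]1`

Read from left to right, both reactions drawn here are of one class: each is a 1,3-dipolar cycloaddition of a nitrile oxide to an alkyne.

Same in both: the nitrile oxide. It is a benzene ring with fluorine on the carbon ortho to the ring carbon that carries C9. C9 is bonded to N7, and N7 to O2, with the formal positive charge on N7 and the formal negative charge on O2. Also the same in both: the partner is a terminal alkyne, with the hydrogen on C6 and the substituent on C8.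

Bond changes, for both reactions at once. Two bonds form, C9-C6 and O2-C8. No bond breaks. C9-N7 is drawn triple in the nitrile oxide and as a ring bond in the product; C6-C8 is drawn triple in the alkyne and as a ring bond in the product.

The one thing changed is the group on C8. In the trifluoromethyl member it is a carbon carrying three fluorines. In the cyclopropyl member it is a three-membered carbon ring, joined through one of its ring carbons. Note for later: in both members this group sits directly on a reacting atom, C8, one end of the new bond O2-C8.

Products: each is an isoxazole, a ring of five atoms running O2, N7, C9, C6, C8. The fluorophenyl ring stays on C9, the hydrogen on C6, and the varied group on C8, next to O2.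

The kind of energy and the medium stay the same throughout: electronic energy, in the gas phase; a barrier means, for both members, the height above the separated molecules; both levels use one set of geometries, optimised at B3LYP-D3(BJ)/def2-SVP; gaps of 1.0 kcal/mol or less are left uncalled.

The trifluoromethyl member comes to a barrier of 8.3 kcal/mol at B3LYP-D3(BJ)/def2-SVP, the cyclopropyl member to one of 10.8 kcal/mol; the trifluoromethyl member's is the lower by 2.5 kcal/mol.

The trifluoromethyl member's barrier stands at 12.7 kcal/mol and the cyclopropyl member's at 14.8 kcal/mol at ωB97M-V/def2-TZVP, a gap of 2.1 kcal/mol with the trifluoromethyl member as the lower.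

Between B3LYP-D3(BJ)/def2-SVP and ωB97M-V/def2-TZVP the two barriers move by +4.4 kcal/mol (the trifluoromethyl member) and +4.0 kcal/mol (the cyclopropyl member); taken as the cyclopropyl member's barrier less the trifluoromethyl member's, the gap is +2.5 kcal/mol at B3LYP-D3(BJ)/def2-SVP and +2.1 kcal/mol at ωB97M-V/def2-TZVP, a move of 0.4 kcal/mol.

Taking the counted pairs of the class together, 182 pairs of 139 reactions, 4.2 kcal/mol is the median size of a barrier's move and 0.3 kcal/mol that of a gap's; eight of ten gaps move by 0.8 kcal/mol or less; of the 99 pairs whose gap is called at B3LYP-D3(BJ)/def2-SVP, the order at ωB97M-V/def2-TZVP is the same in 88, the reverse in none and too close to call in 11; the count takes in this pair too.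

Turning to a further pair of the class, what the gap is at B3LYP-D3(BJ)/def2-SVP serves as the estimate at ωB97M-V/def2-TZVP, and eight of ten stay within 0.8 kcal/mol of that; a single barrier is another matter: its median move, 4.2 kcal/mol, is at least twice the gap's, 0.3 kcal/mol; none of these numbers says how accurate either level is.

The gap of this pair moves by 0.4 kcal/mol, which lies within the 0.8 kcal/mol that covers eight cases of ten; the pair's order holds: the trifluoromethyl member has the lower barrier at B3LYP-D3(BJ)/def2-SVP and at ωB97M-V/def2-TZVP.

How often such an estimate holds was counted on some computed cases of the class; for further cases it may hold less often.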